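Let us put the step on the board: `C[C:6](=[O:2])/[C:9](N)=[C:7](/C)O.[H][H]>>C/[C:6]([OH:2])=[C:9](\N)[CH:7](C)O`. Two new bonds have to be made, C7-Ha and O2-Hb, and one has to be broken, Hb-Ha. The hydrogen molecule is shared out: Hb ends on O2, Ha ends on C7. The skeleton between those two atoms changes with them: C6-O2 drops to a single bond, C9-C6 rises to a double bond, and C7-C9 drops to a single bond. C7 carries a methyl group and a hydroxyl group, C9 carries the amino group, and C6 keeps its methyl group.

At the saddle point the reacting atoms form a ring of six atoms: Ha, Hb, O2, C6, C9 and C7. That saddle point and the minima on both sides were optimised at B3LYP-D3(BJ)/def2-SVP, and every other level we write down is a single point on those geometries. How high is this barrier? And how much does its number differ when we keep the geometries and change the level?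

We fix the convention now: the level is B3LYP-D3(BJ)/def2-SVP in the gas phase and the energies are given in electronic energy, unless something else is named; a barrier is counted from the separated molecules. Take the pair of levels whose names differ by the dispersion term alone: at B3LYP-D3(BJ)/def2-SVP, in electronic energy, the D3(BJ) dispersion term lowers the barrier, counted from the separated molecules, by 3.2 kcal/mol. Next comes the level with another functional and another basis set in its name. Going from B3LYP-D3(BJ)/def2-SVP to ωB97M-V/def2-TZVP//B3LYP-D3(BJ)/def2-SVP, in electronic energy in the gas phase, raises the barrier, counted from the separated molecules, by 2.6 kcal/mol. Now we can write the barriers themselves beside each level: on the geometries optimised at B3LYP-D3(BJ)/def2-SVP, the saddle point's and those of the minima on both sides, the barrier in electronic energy above the separated molecules in the gas phase comes to 46.1 kcal/mol at B3LYP-D3(BJ)/def2-SVP, 49.3 kcal/mol at B3LYP/def2-SVP and 48.7 kcal/mol at ωB97M-V/def2-TZVP.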